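`COC(=O)O[C:6]1=[CH:7][C@H:5](c2ccccc2)[N:4]=[N:3][CH2:9]1>>COC(=O)O[C:6](/[CH:7]=[CH:5]/c1ccccc1)=[CH2:9].[N:4]#[N:3]`

`N#CC[C:6]1=[CH:7][C@@H:5](c2ccccc2)[N:4]=[N:3][CH2:9]1>>N#CC[C:6](/[CH:7]=[CH:5]/c1ccccc1)=[CH2:9].[N:4]#[N:3]`

As drawn, from left to right, either reaction is a retro-Diels-Alder loss of dinitrogen from a 3,6-dihydropyridazine to a diene.

Same in both: each reactant is a six-membered ring with two neighbouring nitrogens and a phenyl group on one ring carbon. The ring runs C6, C7, C5, N4, N3, C9 and back to C6. C6-C7 and N3-N4 are the two double bonds of the ring. C5 carries the phenyl group and one hydrogen, and C9 is a plain methylene. Two bonds break, C5-N4 and C9-N3, and no new pair of atoms gets linked. Among the bonds that stay, N3-N4 rises to a triple bond, C5-C7 and C6-C9 each rise to a double bond, and C7-C6 drops to a single bond.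

The one change is the group on C6. In the methoxycarbonyloxy member it is attached through oxygen, and a carbonyl and a methoxy end lie beyond that oxygen. In the cyanomethyl member it is attached through a methylene carbon that carries the cyano group. C6 itself breaks no bond: it is directly bonded to C9, an atom whose bond to N3 breaks, and C7 stands between it and C5.

Each member gives dinitrogen, from N3 and N4, and an open-chain diene running C9, C6, C7, C5. That diene has a terminal methylene at C9, the group on C6, the phenyl group on C5, and a trans double bond at C5-C7.

Both kinds of energy rest on the geometries computed at B3LYP-D3(BJ)/def2-SVP, and the harmonic frequencies are computed there too; for either member a barrier is the height above the reactant at its lowest located minimum; the level B3LYP-D3(BJ)/def2-SVP and the gas phase apply to every barrier here; at 1.0 kcal/mol or less a gap counts as too close to call; a free energy here means 298.15 K and an ideal gas at 1 atm for every molecule.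

The methoxycarbonyloxy member comes to a barrier of 8.6 kcal/mol in electronic energy, the cyanomethyl member to one of 7.5 kcal/mol: the cyanomethyl member has the lower barrier, by 1.1 kcal/mol.

The barriers in free energy are 6.3 kcal/mol for the methoxycarbonyloxy member and 5.1 kcal/mol for the cyanomethyl member; the gap is 1.2 kcal/mol, and the lower barrier is the cyanomethyl member's.

The methoxycarbonyloxy member's barrier moves by -2.3 kcal/mol from electronic energy to free energy, the cyanomethyl member's by -2.4 kcal/mol; taken as the cyanomethyl member's barrier less the methoxycarbonyloxy member's, the gap is -1.1 kcal/mol in electronic energy and -1.2 kcal/mol in free energy, a move of 0.1 kcal/mol.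

Among 315 counted pairs that 253 reactions of the class form, by size, the median move is 1.8 kcal/mol for a barrier and 0.4 kcal/mol for a gap, and eight gaps of ten move by 0.7 kcal/mol or less; of the 144 pairs whose gap is called in electronic energy, the order in free energy is the same in 120, the reverse in none and too close to call in 24; this pair is among those counted.

As for a further pair of this class, carry the gap over from electronic energy to free energy unchanged and allow 0.7 kcal/mol, which covers eight cases of ten; the barriers themselves move at least twice as far: 1.8 kcal/mol in the median against 0.4 kcal/mol; how true the harmonic treatment is lies outside these numbers.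

Worked on this pair: a move of 0.1 kcal/mol, within the allowance of 0.7 kcal/mol; the pair's order holds: the cyanomethyl member has the lower barrier in electronic energy and in free energy.

How often such an estimate holds was counted on some computed cases of the class; for further cases it may hold less often.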